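Exam question: how far have the forming bonds of this step come at its saddle point, and where does the step stand among others of its class?

The drawn reaction is `COC(=O)[c:2]1c(=O)o[cH:1][cH:4][cH:6]1.C[C:8](Br)=[CH2:7]>>COC(=O)[C@@:2]12C(=O)O[C@@H:1]([CH:4]=[CH:6]1)[C@:8](C)(Br)[CH2:7]2`. In the ring reactant `COC(=O)[c:2]1[cH:6][cH:4][cH:1]oc1=O`, C2 carries the methyl ester group and is also bonded to the ring carbonyl carbon, so two carbonyl groups sit on this one reacting atom. C1 carries one hydrogen and is bonded to the ring oxygen, and that oxygen links it to the same ring carbonyl carbon. C4 and C6 each carry one hydrogen and complete the path from C1 to C2 on the other side of the ring. In the alkene `[CH2:7]=[C:8](C)Br`, C8 carries a bromine atom and a methyl group, while C7 is the unsubstituted methylene end.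

The step drawn here, read from left to right, is a Diels-Alder reaction of a 2-pyrone with an alkene.

The six-membered ring of the reactant holds C2, C6, C4, C1, the ring oxygen and the ring carbonyl carbon. Drawn with localised bonds, it has its carbon-carbon double bonds at C2-C6 and C4-C1, and the alkene has its double bond at C7-C8. The methylene end C7 joins C2, so C2-C7 forms. The substituted end C8 joins C1, so C1-C8 forms. Those are the two bonds that form, and every atom of both reactants stays in the product `COC(=O)[C@:2]12[CH:6]=[CH:4][C@H:1](OC1=O)[C@:8](C)(Br)[CH2:7]2`. C2-C6 drops to a single bond, C4-C1 drops to a single bond, and C7-C8 drops to a single bond. C6-C4 rises to a double bond, the one carbon-carbon double bond left in the product.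

The product is bicyclic, with C1 and C2 as its bridgeheads. Three bridges of two atoms each link them: C4 and C6; C8 and C7; and the ring oxygen with the ring carbonyl carbon. C2 now carries four carbon neighbours: the ester carbon, the ring carbonyl carbon, C6 and C7. C1 keeps its hydrogen and its oxygen and has C4 and C8 as neighbours. C8 keeps its bromine and its methyl group, and it stands directly beside the oxygen-bearing C1.

Counted from the complex of the two partners, the energies are electronic, at B3LYP-D3(BJ)/def2-SVP in the gas phase; how far a bond has come is measured by the share made of its change in Wiberg bond order from end to end of the path. The step has a barrier of 28.3 kcal/mol and a reaction energy of -14.9 kcal/mol. The saddle point has C2-C7 at 2.23 Å (bond order 0.37) and C1-C8 at 2.17 Å (bond order 0.39). On the mean the two forming bonds have come 40% of their way at the saddle point; the 181 steps of its class computed alike show a median of 40%, eight of ten between 37% and 43%: this step lies inside that span. Up to a reaction energy of -14.4 kcal/mol, their median, these steps make up the more downhill half, with saddle points at a median of 40%; the other half at 41%: within a point of each other: in this class the two halves do not part; this step is of the more downhill half. Its class beside two others computed alike, in the order of their median reaction energies; each gives that median and the median of how far the bonds have come at the saddle points: 33 steps of the kind a transfer of two hydrogens from a dihydroarene to an alkene, drawn as one step: -39.0 kcal/mol, 40%; this step's own class, 181 steps: -14.4 kcal/mol, 40%; 72 steps of the kind a [3,3]-sigmatropic shift of an allylic azide (Winstein rearrangement): +3.5 kcal/mol, 52%. On a next step of this step's class allow for 3 points to either side of the class's median: eight of ten or more of its steps lie within that. This step's reaction energy is better taken from ωB97M-V/def2-TZVP, which on the same geometries gives -22.8 kcal/mol. At ωB97M-V/def2-TZVP the median reaction energy for this step's class would be about -21 kcal/mol in place of -14.4 kcal/mol.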